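`C/[CH:8]=[N+:2](/C)[O-:5].COc1ccc([N:1]=[C:4]=O)cc1`

Five atoms make the ring I have to follow: C8, N2, O5, C4 and N1. The reaction as drawn is `C/[CH:8]=[N+:2](/C)[O-:5].COc1ccc([N:1]=[C:4]=O)cc1>>COc1ccc([N:1]2[C@@H:8](C)[N:2](C)[O:5][C:4]2=O)cc1`.

The step drawn here, read from left to right, is a 1,3-dipolar cycloaddition of a nitrone to an isocyanate.

Now I read the atoms one by one. C8 carries a methyl group and a hydrogen, and it is double-bonded to N2. N2 carries the positive charge, a methyl group of its own and O5. O5 carries the negative charge. That is one partner. In the other partner, N1 carries the methoxyphenyl ring and is double-bonded to C4. C4 has a second double bond, to an oxygen outside the ring I am following.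

Now the right side of the arrow. C8 is joined to N1 and O5 is joined to C4, so the ring is closed. That makes two new bonds: C8-N1 forms and O5-C4 forms. C8-N2 drops to a single bond. N1-C4 drops to a single bond. The oxygen outside the ring stays double-bonded to C4. C8 now holds four different neighbours: hydrogen, the methyl group, N1 and N2.

That settles what must change. I walk the path from the reactant end.

Two conventions come now. Energies are given in electronic energy at B3LYP-D3(BJ)/def2-SVP in the gas phase and a barrier is counted from the complex of the two partners, unless something else is named. And bond orders are Wiberg bond orders in the IAO basis.

I keep my eye on the two new bonds, C8-N1 and O5-C4. In the calculation, at 2% of the stretch of the path in which the bonds change, the electronic energy at B3LYP-D3(BJ)/def2-SVP in the gas phase is 8.8 kcal/mol above the complex of the two partners, with C8-N1 at 2.93 Å (bond order 0.01), O5-C4 at 2.28 Å (0.11).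

Where does the transition state lie? The transition state is reached at 55% of the stretch of the path in which the bonds change. Judged by how far the bond changes have come, the transition state is early.

How high is it? The calculation gives a barrier that comes to 16.7 kcal/mol in electronic energy above the complex of the two partners at B3LYP-D3(BJ)/def2-SVP in the gas phase. Beside it stands a barrier that comes to 15.5 kcal/mol in electronic energy above the complex of the two partners at ωB97M-V/def2-TZVP//B3LYP-D3(BJ)/def2-SVP in the gas phase.

Do C8-N1 and O5-C4 change together or one after the other? Along the path C8-N1 lags behind O5-C4.

Where on the stretch does each new bond reach the middle of its change? O5-C4 has made half of its change by 46% of the stretch of the path in which the bonds change, and C8-N1 has made half of its change by 73% of that stretch.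

I stay with C8-N1 and O5-C4 for one more look. On the computed path, at 98% of the stretch of the path in which the bonds change, the electronic energy at B3LYP-D3(BJ)/def2-SVP in the gas phase is 9.8 kcal/mol below the complex of the two partners, with C8-N1 at 1.62 Å (bond order 0.86), O5-C4 at 1.40 Å (0.96).

The point at 98% of that stretch is not the path's end: its energy stands 10.9 kcal/mol above the minimum at the product end of the path. For the step as drawn, the calculation finds a -20.7 kcal/mol reaction energy in electronic energy between the minima at the two ends of the path at B3LYP-D3(BJ)/def2-SVP in the gas phase.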